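`COC(=O)[C:2](S(C)(=O)=O)=[N+:3]=[N-:9].c1cc([C:5]#[CH:6])ccn1`

Which bonds have to be made and which broken among C2, C5, N9 and C6? Take the reaction as drawn: `COC(=O)[C:2](S(C)(=O)=O)=[N+:3]=[N-:9].c1cc([C:5]#[CH:6])ccn1>>COC(=O)[C@@:2]1(S(C)(=O)=O)[N:3]=[N:9][CH:6]=[C:5]1c1ccncc1`.

The step drawn here, read from left to right, is a 1,3-dipolar cycloaddition of a diazo compound to an alkyne.

Start with the first molecule, `COC(=O)[C:2](=[N+:3]=[N-:9])S(C)(=O)=O`. What do you find at C2? A methyl ester group, a methylsulfonyl group and a double bond to N3. N3 carries a positive formal charge, and the terminal N9, bonded to N3, carries a negative one. Now look at the second molecule, `[CH:6]#[C:5]c1ccncc1`: a pyridine ring with an alkyne on the ring carbon opposite the ring nitrogen. C5 is the alkyne carbon bonded to the ring, and C6 is the terminal alkyne carbon, which bears a hydrogen.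

Which ends meet? You join C2 to C5 and N9 to C6: C2-C5 forms and N9-C6 forms. And what breaks? No link between two atoms is lost outright: C2-N3 drops to a single bond and C5-C6 drops to a double bond. Now you can read the product, `COC(=O)[C@@:2]1(S(C)(=O)=O)[N:3]=[N:9][CH:6]=[C:5]1c1ccncc1`: C2, N3, N9, C6 and C5 make up a five-membered ring, and the formal charges on N3 and N9 are gone. C2 now bears four different groups, the ester group, the sulfonyl group, N3 and C5, and the drawing gives it one definite configuration. Where does the pyridine ring end up? On C5, bonded to C2, while the hydrogen-bearing C6 stands next to N9.

Every barrier here is an electronic energy at B3LYP-D3(BJ)/def2-SVP; every barrier is taken from the separated molecules; every structure stays as optimised in the gas phase; a solvent model changes the energy alone.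

This step has a barrier of 15.5 kcal/mol in a conductor-like polarizable continuum model of acetonitrile and one of 14.6 kcal/mol in the SMD (solvation model based on density) continuum model of acetonitrile: the change of model shifts the barrier by -0.9 kcal/mol.

Across the 520 steps counted in this class, eight of ten shifts lie from -1.3 kcal/mol to -0.2 kcal/mol, around a median of -0.8 kcal/mol; this step belongs to those counted and lies within that span.

If a further step of this class is in question, the barrier in the SMD model of acetonitrile is estimated as the one in the conductor-like model of acetonitrile less 0.8 kcal/mol, plus or minus 0.6 kcal/mol, the farthest that the span runs from its median; the margin speaks of the shift alone and leaves open whether either model is right; with 0.6 kcal/mol of margin on 0.8 kcal/mol, eight cases of ten share the sign of the shift, while its size runs from -1.3 kcal/mol to -0.2 kcal/mol.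

For the step at hand, 15.5 kcal/mol less 0.8 kcal/mol gives 14.7 kcal/mol; the barrier computed in the SMD model of acetonitrile is 14.6 kcal/mol; the gap, 0.1 kcal/mol, lies inside the margin; the barrier in the conductor-like model of acetonitrile, left as it is, lies 0.9 kcal/mol from the value computed in the SMD model of acetonitrile. On the same geometries the more reliable ωB97M-V/def2-TZVP puts this step's gas-phase barrier 8.1 kcal/mol higher than B3LYP-D3(BJ)/def2-SVP does.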